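In `[CH:9]#[N+:4][NH-:1]`, C9 carries one hydrogen and is drawn triple-bonded to N4, which bears a positive formal charge; N4 is joined to N1, which carries one hydrogen and a negative formal charge. In `C[C:6](C1CCCC1)=[CH2:3]`, C3 is a methylene end, drawn double-bonded to C6, and C6 bears a methyl group and a cyclopentyl ring. The reaction as drawn is `[CH:9]#[N+:4][NH-:1].C[C:6](C1CCCC1)=[CH2:3]>>C[C@:6]1(C2CCCC2)[CH:9]=[N:4][NH:1][CH2:3]1`. As drawn, from left to right, this step is a 1,3-dipolar cycloaddition of a nitrile imine to an alkene. Two bonds form, C9-C6 and N1-C3. C6-C3 drops to a single bond, and C9-N4 is drawn double in the product. The product holds a five-membered ring of C6, C9, N4, N1 and C3. At the saddle point the reacting atoms form a ring of five atoms.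

That saddle point and the minima on both sides were optimised at B3LYP-D3(BJ)/def2-SVP in gas phase; every other level is a single point on those geometries. How high is the barrier at each level, and how far does it shift from the geometry's own level? What is the reaction energy at each? Unless the sentence names something else, read every energy as electronic energy at B3LYP-D3(BJ)/def2-SVP in the gas phase and every barrier as measured from the separated molecules.

In the calculation, three of the single points share one basis set, and from B3LYP-D3(BJ)/def2-SVP to B3LYP/6-31G(d)//B3LYP-D3(BJ)/def2-SVP the barrier, counted from the separated molecules, rises by 5.6 kcal/mol; both barriers are in electronic energy in the gas phase. Next in that basis set, from B3LYP-D3(BJ)/def2-SVP to B3LYP-D3(BJ)/6-31G(d)//B3LYP-D3(BJ)/def2-SVP the barrier, counted from the separated molecules, falls by 1.4 kcal/mol; both barriers are in electronic energy in the gas phase. The third in that basis set completes the group: from B3LYP-D3(BJ)/def2-SVP to M06-2X/6-31G(d)//B3LYP-D3(BJ)/def2-SVP the barrier, counted from the separated molecules, rises by 1.4 kcal/mol; both barriers are in electronic energy in the gas phase. The remaining two levels share a second basis set, and from B3LYP-D3(BJ)/def2-SVP to PBE0-D3(BJ)/def2-TZVP//B3LYP-D3(BJ)/def2-SVP the barrier, counted from the separated molecules, rises by 1.4 kcal/mol; both barriers are in electronic energy in the gas phase. The last of them closes the series: from B3LYP-D3(BJ)/def2-SVP to ωB97M-V/def2-TZVP//B3LYP-D3(BJ)/def2-SVP the barrier, counted from the separated molecules, rises by 3.4 kcal/mol; both barriers are in electronic energy in the gas phase. As for the barriers themselves, with the saddle point and the minima on both sides kept as optimised at B3LYP-D3(BJ)/def2-SVP, the barrier in electronic energy above the separated molecules in the gas phase comes to 7.5 kcal/mol at B3LYP-D3(BJ)/def2-SVP, 13.1 kcal/mol at B3LYP/6-31G(d), 6.1 kcal/mol at B3LYP-D3(BJ)/6-31G(d), 8.9 kcal/mol at M06-2X/6-31G(d), 8.9 kcal/mol at PBE0-D3(BJ)/def2-TZVP and 10.9 kcal/mol at ωB97M-V/def2-TZVP.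

Now the reaction energies, taken in the same sequence of levels. The geometry's own level has a reaction energy that comes to -60.7 kcal/mol between the separate, relaxed molecules of the two sides, in electronic energy at B3LYP-D3(BJ)/def2-SVP in the gas phase. In the first basis set, the single points give a reaction energy that comes to -55.0 kcal/mol between the separate, relaxed molecules of the two sides, in electronic energy at B3LYP/6-31G(d)//B3LYP-D3(BJ)/def2-SVP in the gas phase and a reaction energy that comes to -62.5 kcal/mol between the separate, relaxed molecules of the two sides, in electronic energy at B3LYP-D3(BJ)/6-31G(d)//B3LYP-D3(BJ)/def2-SVP in the gas phase. The third level in that basis set has a reaction energy that comes to -70.4 kcal/mol between the separate, relaxed molecules of the two sides, in electronic energy at M06-2X/6-31G(d)//B3LYP-D3(BJ)/def2-SVP in the gas phase. The second basis set gives a reaction energy that comes to -64.9 kcal/mol between the separate, relaxed molecules of the two sides, in electronic energy at PBE0-D3(BJ)/def2-TZVP//B3LYP-D3(BJ)/def2-SVP in the gas phase and a reaction energy that comes to -66.0 kcal/mol between the separate, relaxed molecules of the two sides, in electronic energy at ωB97M-V/def2-TZVP//B3LYP-D3(BJ)/def2-SVP in the gas phase.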